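A methyl group sits on a reacting carbon of each partner in the step as drawn: `C[CH:4]=[C:3]=O.C[C:6]1=[CH:8]C1>>C[C@H:4]1[C:3](=O)[C@H:8]2C[C@@:6]12C`. The step drawn here, read from left to right, is a [2+2] cycloaddition of a ketene with an alkene to a cyclobutanone. The ketene, `C[CH:4]=[C:3]=O`, carries its methyl group and one hydrogen on C4. C4 is doubly bonded to C3, and C3 is doubly bonded to the oxygen and bears no hydrogen. The alkene partner, `C[C:6]1=[CH:8]C1`, is a cyclopropene. Its carbon-carbon double bond, C8-C6, lies inside a three-membered ring, whose third member is a methylene carbon joined to both C6 and C8. C6 bears the methyl group and has no hydrogen, while C8 bears one hydrogen. Both partners are neutral as drawn, and the ketene oxygen is the one atom in either partner that is neither carbon nor hydrogen. Two bonds form between the partners. C4-C6 joins the methyl-bearing carbon of the ketene to the methyl-bearing carbon of the ring, and C3-C8 joins the carbonyl carbon to the ring carbon that bears hydrogen. C4-C3 drops to a single bond, and C8-C6 drops to a single bond. The carbon-oxygen double bond at C3 remains as drawn, and the methylene carbon takes part in none of these bond changes. The product, `C[C@H:4]1[C:3](=O)[C@H:8]2C[C@@:6]12C`, holds a new four-membered ring of C4, C3, C8 and C6, and this ring shares C8-C6 with the three-membered ring, now a cyclopropane. C3 is now a ring ketone carbon, and C4, C6 and C8 are stereocentres as drawn. On geometries from B3LYP-D3(BJ)/def2-SVP throughout: electronic energies in the gas phase, with barriers from the separated molecules. This step's barrier is 10.6 kcal/mol at B3LYP-D3(BJ)/def2-SVP and 12.9 kcal/mol at B3LYP-D3(BJ)/def2-TZVP: it moves by +2.3 kcal/mol. For that change the class's median is +2.9 kcal/mol over 87 steps computed alike; eight of ten lie between +2.0 kcal/mol and +4.0 kcal/mol; this step lies inside that span. Add the class's median to a barrier at B3LYP-D3(BJ)/def2-SVP: in eight of ten or more of these steps the sum lay within 1.1 kcal/mol of the barrier at B3LYP-D3(BJ)/def2-TZVP; on a next step of the class allow for as much. For this step the sum is 13.5 kcal/mol and the barrier at B3LYP-D3(BJ)/def2-TZVP 12.9 kcal/mol: 0.6 kcal/mol apart, within the allowance; without the median added the miss is 2.3 kcal/mol; this step is itself among the 87 steps counted.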